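The drawing of the step, `COC(=O)C[N-:8]/[N+:9](C)=[N:4]/C.Cl[C:6]#[CH:3]>>COC(=O)C[N:8]1[N:9](C)[N:4](C)[C:6](Cl)=[CH:3]1`, places a methylene group on N8, and that methylene carries a methyl ester; N9 and N4 each bear a methyl group, C6 bears chlorine and C3 bears one hydrogen. The step drawn here, read from left to right, is a 1,3-dipolar cycloaddition of an azimine to an alkyne. The left side holds two molecules. One is an open chain of three nitrogens, N8, N9 and N4, with a formal negative charge on N8, a formal positive charge on N9 and a double bond drawn between N9 and N4. The other is an alkyne of two carbons, C6 and C3, joined by a triple bond, with chlorine at one end and hydrogen at the other. The right side holds one neutral molecule, a ring of five atoms: three nitrogens in a row and two carbons. Two bonds are new there: N4-C6 forms at the carbon that bears chlorine, and N8-C3 forms at the carbon that bears hydrogen. Both formal charges are gone, and no atom is lost from either partner. N4-N9 drops to a single bond, and C6-C3, a triple bond on the left, is a double bond in the ring. A reaction energy is the difference between the separate, relaxed molecules of the two sides; all energies are electronic energies in the gas phase; only the level of the energy changes: the geometries are those of B3LYP-D3(BJ)/def2-SVP. From M06-2X/def2-TZVP to ωB97M-V/def2-TZVP this step's reaction energy goes from -54.6 kcal/mol to -57.4 kcal/mol; that is a shift of -2.8 kcal/mol. Among the 413 steps counted for this class, the median shift is -2.8 kcal/mol, with eight of ten between -3.7 kcal/mol and -1.8 kcal/mol; this step, one of those counted, lies inside that span. Given a further step of the class, take 2.8 kcal/mol off its reaction energy at M06-2X/def2-TZVP to estimate the one at ωB97M-V/def2-TZVP, usually to within 1.0 kcal/mol, that span's farthest reach from its median; what the margin covers is the shift's spread among the counted steps, not the error of either level. Worked on this step, -54.6 kcal/mol less 2.8 kcal/mol makes -57.4 kcal/mol: the value at ωB97M-V/def2-TZVP, to the tenth.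

How often such an estimate holds was counted on some computed cases of the class; for further cases it may hold less often.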